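The groups at the reacting atoms can be read straight off the drawing: `C[C:8](=[N:7]/N)/[C:2](C)=[CH:1]/O>>C[C:8]1=[C:2](C)[CH:1](O)[N:7]1N`. In this step a carbon-nitrogen bond forms, a carbon-carbon single bond becomes a double bond, a carbon-carbon double bond becomes a single bond and a carbon-nitrogen double bond becomes a single bond; the steps of its class, steps that start from one molecule, taken from a public data set and computed anew, all share this pattern of bonds between the same elements. In the steps of one class the same bonds change and the same ones share an atom; the members have at most 9 non-hydrogen atoms. The starting molecule is an open chain with N7, C8, C2 and C1 in a row, a double bond at each end and a single bond in the middle. The nitrogen end is a hydrazone: N7 bears an amino group, and C8 bears a methyl group. The other end is an enol: C1 bears a hydroxyl group and one hydrogen, and C2 bears a second methyl group. One new bond forms, C1-N7, and it joins the two ends of the chain. C2-C1 drops to a single bond, C8-C2 rises to a double bond and C8-N7 drops to a single bond. No bond breaks, and the product is an isomer of the starting molecule. That product is a four-membered ring of three carbons and one nitrogen, with C1 now a saturated carbon bearing its hydroxyl group and N7 a ring nitrogen bearing its amino group. In this class one molecule passes through the saddle point; its barriers here are measured from the minimum at the reactant end of the path, at B3LYP-D3(BJ)/def2-SVP, gas phase, on that level's own geometries and harmonic frequencies. The zero-point energy is the vibrational energy left at absolute zero; the saddle point's share less the starting point's is added to the electronic barrier. A correction of -1.9 kcal/mol leads from this step's barrier of 55.7 kcal/mol in electronic energy to 53.8 kcal/mol with zero-point energy. The class is counted over 212 steps: their median correction is -1.3 kcal/mol, and four in five of them fall between -2.0 kcal/mol and -0.8 kcal/mol; the step told here lies inside that range. With only the electronic barrier of a further step in hand: take off 1.3 kcal/mol, keep 0.7 kcal/mol as margin; at least four of five counted steps lay inside. Tried on this step: 55.7 kcal/mol with 1.3 kcal/mol taken off comes to 54.4 kcal/mol; the calculation gives 53.8 kcal/mol: 0.6 kcal/mol off, inside the margin.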